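`C[C:5]#[N+:8][C-:1](c1cccc(C#N)c1)[CH:3]=[CH2:7]`

Bonds to make or rework in this one: C5-C7, C5-N8, C3-C7, C1-C3 and C1-N8, all in `C[C:5]#[N+:8][C-:1](c1cccc(C#N)c1)[CH:3]=[CH2:7]>>C[C:5]1=[N:8][C:1](c2cccc(C#N)c2)=[CH:3][CH2:7]1`. The step drawn here, read from left to right, is a 1,5-electrocyclisation of a C-vinyl nitrile ylide.

Reactant to begin with. Its reacting atoms form an open chain of five, running C5, N8, C1, C3, C7. C5 carries a methyl group and is joined to N8 by a triple bond. N8 bears the formal positive charge and has a single bond to C1. C1 bears the formal negative charge. Besides N8, it carries two carbon groups: an aryl group, which is a phenyl ring with a cyano group meta to the point of attachment, and the vinyl group. That vinyl group is C3, with one hydrogen, double-bonded to C7, a methylene end. The methyl group and the aryl group carry no reacting labels, and no bond to either of them changes as drawn.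

Now the changes. The two ends of the chain meet: C5-C7 forms, and it is the one new bond, while nothing breaks as drawn. C5-N8 goes from triple to double. C3-C7 drops to a single bond. C1-C3 rises to a double bond. C1-N8 is drawn as a single bond on both sides.

The product is neutral as drawn, and what is new in it is a five-membered ring of C5, N8, C1, C3 and C7. C5 keeps the methyl group, C1 keeps the aryl group, and C7 is a ring methylene.

Counted from the reactant at its lowest located minimum: electronic energies, gas phase, geometries from B3LYP-D3(BJ)/def2-SVP throughout. Between B3LYP-D3(BJ)/def2-SVP and B3LYP-D3(BJ)/def2-TZVP this step's barrier moves by -0.7 kcal/mol: from 11.5 kcal/mol to 10.8 kcal/mol. In its class, 66 steps computed alike, the same change comes to -0.7 kcal/mol in the median and to between -1.2 kcal/mol and -0.5 kcal/mol in eight of ten: this step lies inside that span. For a next step of this class computed alike: add the class's median to the barrier at B3LYP-D3(BJ)/def2-SVP and allow for 0.5 kcal/mol: in eight of ten or more of these steps the sum lay that near the barrier at B3LYP-D3(BJ)/def2-TZVP. For this step too the sum came within the allowance: 10.8 kcal/mol, 0.0 kcal/mol from its barrier at B3LYP-D3(BJ)/def2-TZVP; taken as it is, the barrier at B3LYP-D3(BJ)/def2-SVP misses that at B3LYP-D3(BJ)/def2-TZVP by 0.7 kcal/mol; this step is one of the 66 steps counted.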